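What happens to the barrier of this cycloaddition when the ethyl group on the diazo carbon gives way to a methoxycarbonyl group?

Let us begin with the drawing: `CC[CH:1]=[N+:5]=[N-:6].C[C:3]#[C:4]c1cccnc1>>CC[C@H:1]1[N:5]=[N:6][C:3](C)=[C:4]1c1cccnc1`. In this member the ethyl group sits on C1, the diazo carbon, and C1 is itself one of the atoms that takes on a new bond. The other member, `COC(=O)[CH:1]=[N+:5]=[N-:6]`, has the methoxycarbonyl group at that same place, directly on a reacting atom. Both members share the alkyne `C[C:3]#[C:4]c1cccnc1`, with the methyl group on C3 and the pyridyl ring on C4. Two bonds form, C1-C4 and N6-C3, and they close a ring of five atoms.

From these structures one would expect the ethyl group to raise the filled frontier orbital of the dipole, making it a stronger nucleophile toward the alkyne. An ester group on C1 should do the opposite, and it should draw electron density away from the diazo carbon. The forecaster reasoned that the ester would also spread the negative charge that the dipole would need to push toward C4. The forecaster concluded that the ethyl member would have the lower barrier, and it guessed a size for the gap.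

The setting, unless another is named: electronic energy, ωB97M-V/def2-TZVP//B3LYP-D3(BJ)/def2-SVP, the gas phase, with a barrier measured from the separated molecules. The blind forecast that the ethyl member would have the lower barrier holds: the barrier in electronic energy above the separated molecules at ωB97M-V/def2-TZVP//B3LYP-D3(BJ)/def2-SVP in the gas phase for the methoxycarbonyl member, 20.9 kcal/mol, is higher than that for the ethyl member, 15.0 kcal/mol. On the size of the gap, the blind forecast of 3.0 kcal/mol for the gap by which the ethyl member would lie below the other, both barriers taken in electronic energy above the separated molecules at ωB97M-V/def2-TZVP//B3LYP-D3(BJ)/def2-SVP in the gas phase, came out 2.9 kcal/mol too small. Taking the two members in turn, the barrier in electronic energy above the separated molecules at ωB97M-V/def2-TZVP//B3LYP-D3(BJ)/def2-SVP in the gas phase of the ethyl member lies 5.9 kcal/mol below that of the methoxycarbonyl member. For comparison, the barrier in electronic energy above the separated molecules at B3LYP-D3(BJ)/def2-SVP in the gas phase for the ethyl member, 12.0 kcal/mol, is lower than that for the methoxycarbonyl member, 15.9 kcal/mol.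

Now let us look at the transition states, one member at a time. Bond orders are Wiberg bond orders in the IAO basis, at B3LYP-D3(BJ)/def2-SVP. The transition state is early in both members. The group that was changed stands on C1. The bond to ask about next is C1-C4, the one that C1 itself makes, and we can read its partner N6-C3 beside it. The ethyl member shows 2.28 Å for C1-C4 and 2.27 Å for N6-C3 at the transition state of the ethyl member. The methoxycarbonyl member shows 2.27 Å for C1-C4 and 2.15 Å for N6-C3 at the transition state of the methoxycarbonyl member. Its transition state is s-cis: the carbonyl oxygen lies on the same side of its bond to C1 as the double bond C1-N5. The two members are about the same in the C1-C4 distance, the mean share of their change in bond order that the two forming bonds have made and the synchronicity, all at the transition state.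

Next comes N6-C3, the bond made at the other end of the dipole. N6-C3 at the transition state of the ethyl member, 2.27 Å, is longer than that bond at the transition state of the methoxycarbonyl member, 2.15 Å.

The step ends in the five-membered ring of the drawing. The reaction energy in electronic energy between the separate, relaxed molecules of the two sides at ωB97M-V/def2-TZVP//B3LYP-D3(BJ)/def2-SVP in the gas phase for the methoxycarbonyl member, -47.1 kcal/mol, is higher than that for the ethyl member, -58.9 kcal/mol.

Which distance at the transition state goes with the barrier in this pair?

In this pair the lower barrier in electronic energy above the separated molecules at ωB97M-V/def2-TZVP//B3LYP-D3(BJ)/def2-SVP in the gas phase goes with the longer N6-C3 distance at the transition state.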